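`C[C:6](=O)[NH:7]N[CH:2]=[O:9]`

Two bonds have to be made and one broken: N7-C2 forms, C6-O9 forms, and N7-C6 breaks, while C2-O9 drops to a single bond. The reactant `C[C:6](=O)[NH:7]N[CH:2]=[O:9]` is an open chain. Its acetyl carbon C6 is bonded to N7, N7 is bonded to the second nitrogen, and that nitrogen carries the formyl carbon C2 with its doubly bonded oxygen O9. In the product `C[C:6](=O)[O:9][CH:2]1N[NH:7]1` the acetyl group sits on O9 as an ester, and C2, N7 and the second nitrogen make up a ring of three atoms as drawn. The acetyl group therefore changes its place from nitrogen to oxygen in the same step in which the small ring closes. At the saddle point the reacting atoms C6, N7, C2 and O9 form a ring of four atoms.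

The saddle point and the minima on both sides of it were optimised at B3LYP-D3(BJ)/def2-SVP; every other level enters as a single point on those geometries. How high is the barrier of this step, and by how much does the number differ when the energy is evaluated at another level on the same structures? For the convention of what comes next, the level is B3LYP-D3(BJ)/def2-SVP in the gas phase and the energies are given in electronic energy, unless something else is named; a barrier is counted from the minimum at the reactant end of the path.

The shifts come ahead of the absolute values, and the levels are taken one name after another. For the M06-2X single points, set against B3LYP-D3(BJ)/def2-SVP, M06-2X/def2-TZVP//B3LYP-D3(BJ)/def2-SVP lowers the barrier, counted from the minimum at the reactant end of the path, by 4.9 kcal/mol, both in electronic energy in the gas phase. For the ωB97M-V single points, set against B3LYP-D3(BJ)/def2-SVP, ωB97M-V/def2-TZVP//B3LYP-D3(BJ)/def2-SVP lowers the barrier, counted from the minimum at the reactant end of the path, by 4.8 kcal/mol, both in electronic energy in the gas phase.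

What are the barriers themselves, in that order of levels? In the calculation, on the geometries optimised at B3LYP-D3(BJ)/def2-SVP, the saddle point's and those of the minima on both sides, the barrier in electronic energy above the minimum at the reactant end of the path in the gas phase comes to 76.2 kcal/mol at B3LYP-D3(BJ)/def2-SVP, 71.3 kcal/mol at M06-2X/def2-TZVP and 71.4 kcal/mol at ωB97M-V/def2-TZVP.

What separates the two ends of the path, the open chain and the ring ester? The geometry's own level yields a reaction energy of 36.5 kcal/mol in electronic energy between the minima at the two ends of the path at B3LYP-D3(BJ)/def2-SVP in the gas phase. The next level in the sequence returns a reaction energy of 27.1 kcal/mol in electronic energy between the minima at the two ends of the path at M06-2X/def2-TZVP//B3LYP-D3(BJ)/def2-SVP in the gas phase. The remaining level has a reaction energy of 29.0 kcal/mol in electronic energy between the minima at the two ends of the path at ωB97M-V/def2-TZVP//B3LYP-D3(BJ)/def2-SVP in the gas phase.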